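Before any number is trusted, look at what the drawing itself shows. The reactant `C[c:7]1[n:6][n:4](C)[cH:9][cH:1]1` is a ring of five atoms: C7, N6, N4, C9 and C1. C7 carries a methyl group and sits between N6 and C1. N4 carries the other methyl group and sits between N6 and C9. C9 and C1 each bear one hydrogen. N6 bears no substituent outside the ring.

The product `C[C:7]1=[CH:1][C@H:9]2[N:6]1[N:4]2C` keeps all of these atoms and groups. What is new is a link across the ring: C9-N6 forms. C9, N6 and N4 were already joined in a chain through N4, so the new bond closes a ring of three atoms, and these are the reacting atoms that make up the ring in the transition state. The other side of the new bond, through C7 and C1, becomes a ring of four atoms, so the product is bicyclic. C9 now has four different neighbours and is a stereocentre. In the product the only double bond drawn is the one between C7 and C1.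

What has to be known, then? How high does the energy go when the five-membered ring is bridged in this way? Where on the path does the transition state lie? How long is C9-N6 near the top, and how long is it close to the product end? Does the change happen in one sweep or in separate parts?

Two conventions must be fixed, or the numbers mean nothing. On energies, barriers are counted from the minimum at the reactant end of the path; unless something else is named they are given in electronic energy, in the gas phase, at B3LYP-D3(BJ)/def2-SVP. On bonding, bond orders are Wiberg bond orders in the IAO basis.

Now the height. At this level the calculation gives a barrier of 112.1 kcal/mol in electronic energy above the minimum at the reactant end of the path at B3LYP-D3(BJ)/def2-SVP in the gas phase, and a sceptic asks at once for a second opinion on the same geometry, which gives a barrier of 106.6 kcal/mol in electronic energy above the minimum at the reactant end of the path at ωB97M-V/def2-TZVP//B3LYP-D3(BJ)/def2-SVP in the gas phase.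

Next, the place of the top: the transition state lies at 21% of the stretch of the path in which the bonds change. As for the course of the change, the path has a single stage.

The thing to look at close to the top is the gap between C9 and N6, the two atoms that face each other across the ring. According to the calculation, 25% into the stretch of the path in which the bonds change, the energy at B3LYP-D3(BJ)/def2-SVP stands at 111.9 kcal/mol; C9-N6 is 1.89 Å long (bond order 0.53).

How soon is the new bond at the midpoint of its own change? The calculation finds that C9-N6 reaches half of its change at 27% of the stretch of the path in which the bonds change.

What remains to be asked is how the same pair of atoms stands near the product end of the stretch, where the ring of three atoms is the feature to inspect, and what the energy is there. At this level of theory, 89% into the stretch of the path in which the bonds change, the energy at B3LYP-D3(BJ)/def2-SVP stands at 94.8 kcal/mol; C9-N6 is 1.59 Å long (bond order 0.89).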